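The bonds to be made and broken in this step stand in `[H]/[N:6]=[C:7](\C)C[CH:1]([C:9]#C)[NH2:8]>>[H]/[N:8]=[CH:1]/C[C:7](C)([C:9]#C)[NH2:6]`: C7-C9 and N6-H8 have to be made, C1-C9 and N8-H8 have to be broken. The steps of its class are taken from two public data sets and computed anew: those in which the same pattern of bonds between the same elements forms, breaks and changes in order. What are you looking at in the reactant? Read it along the chain and you meet three carbons between two nitrogens. N6 is double-bonded to C7, a methylene group links C7 to C1, and N8 is singly bonded to C1. That gives you an imine at one end and a primary amine at the other, in an open chain with no ring as drawn. Now the substituents. N6 carries one hydrogen, and C7 carries a methyl group. C1 carries one hydrogen and an ethynyl group, attached through C9, whose far carbon bears a hydrogen of its own. N8 carries two hydrogens, and H8 is one of them. What has to change? The ethynyl group changes carbons: C1-C9 breaks and C7-C9 forms. H8 changes nitrogens: N8-H8 breaks and N6-H8 forms. Two further bonds stay in place and change their order: C1-N8 rises to a double bond, and C7-N6 drops to a single bond. Which atoms take part? C1, C9, C7, N6, H8 and N8, and at the saddle point these reacting atoms form a ring of six atoms. And what is new in the product? C7 now bears the ethynyl group, its methyl group and an amino group, N6, with two hydrogens, while C1 now bears N8 as an imine nitrogen with one hydrogen. Electronic energies in the gas phase, barriers from the minimum at the reactant end of the path; both levels on geometries from B3LYP-D3(BJ)/def2-SVP. The barrier of this step: 62.4 kcal/mol at M06-2X/def2-TZVP; 61.3 kcal/mol at ωB97M-V/def2-TZVP; the move, -1.1 kcal/mol. In its class, 42 steps computed alike, the same change comes to +0.7 kcal/mol in the median and to between -0.6 kcal/mol and +1.6 kcal/mol in eight of ten: this step lies under the lower end of that span. Add the class's median to a barrier at M06-2X/def2-TZVP: in eight of ten or more of these steps the sum lay within 1.3 kcal/mol of the barrier at ωB97M-V/def2-TZVP; on a next step of the class allow for as much. For this step the sum is 63.1 kcal/mol and the barrier at ωB97M-V/def2-TZVP 61.3 kcal/mol: 1.8 kcal/mol apart, outside the allowance; taken as it is, the barrier at M06-2X/def2-TZVP misses that at ωB97M-V/def2-TZVP by 1.1 kcal/mol; this step is itself among the 42 steps counted.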